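The groups at the reacting atoms can be read straight off the drawing: `[F:5][C:8][F:4].CC(C)(Cl)[C:6]#[CH:2]>>CC(C)(Cl)[C:6]1=[CH:2][C@@:8]1([F:5])[F:4]`. On the left stands the carbene `[F:5][C:8][F:4]`, whose carbon C8 carries two fluorines, F4 and F5, and nothing else. Beside it stands the alkyne `[CH:2]#[C:6]C(C)(C)Cl`, with its triple bond between C2 and C6. C2 is the end carbon of the alkyne and carries one hydrogen. C6 is the inner carbon and carries a carbon that holds one chlorine and two methyl groups. As drawn, from left to right, this step is an addition of a singlet carbene to an alkyne (a cyclopropene forms).

When I read a scheme like this, I look for the atoms that change partners. C8 has to end up bonded to both alkyne carbons. The new bond C8-C2 forms at the end carbon, the one with the hydrogen. The new bond C8-C6 forms at the inner carbon, the one with the chlorine-bearing substituent. Those are the two bonds that form, and as drawn no bond breaks.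

The link between C2 and C6 stays in place, drawn triple on the left and double on the right. Counting neighbours makes a quick check of the drawing. C8 starts with two, F4 and F5, and ends with four: F4, F5, C2 and C6. C2 starts with two, its hydrogen and C6, and ends with three, with C8 added. C6 also starts with two and ends with three, with C8 added.

The product is `CC(C)(Cl)[C:6]1=[CH:2][C:8]1([F:5])[F:4]`. Its three-membered ring is made of C2, C6 and C8, with the double bond between C2 and C6. C8 is the ring corner that holds both fluorines, and the hydrogen is still on C2.

The chlorine is on no reacting atom. It stands one carbon away from C6, on the carbon that also holds the two methyl groups, and that whole substituent is drawn alike on both sides. So the two ends of the alkyne differ as drawn, a hydrogen on one and a carbon with chlorine and two methyl groups on the other, while the two groups on C8 are alike.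

Counted from the complex of the two partners, the energies are electronic, at B3LYP-D3(BJ)/def2-SVP in the gas phase; how far a bond has come is measured by the share made of its change in Wiberg bond order from end to end of the path. The step has a barrier of 9.9 kcal/mol and a reaction energy of -53.9 kcal/mol. The saddle point has C8-C2 at 2.51 Å (bond order 0.36) and C8-C6 at 1.96 Å (bond order 0.41). The 207 steps of its class, computed alike, have a median of 27% for how far the two forming bonds have come at the saddle point, and eight of ten lie between 20% and 36%; here it is 37% on the mean: this step lies at the upper edge of that span, within a point of its end. Of these steps the half with a reaction energy of -55.8 kcal/mol or under has its saddle points at a median of 25%, the other half at 32%: in this class the bonds have come less far at the saddle points of the more downhill steps; this step is of the less downhill half. Three classes, computed alike and ordered by their median reaction energies, each with that median and, behind it, the median of how far the bonds have come at its saddle points: this step's class, 207 steps: -55.8 kcal/mol, 27%; a Chapman rearrangement, 144 steps: -18.8 kcal/mol, 46%; an ester pyrolysis (syn elimination of an acid from a carboxylic or carbonic ester), 220 steps: +8.8 kcal/mol, 53%. Eight of ten or more of the steps of this step's class keep within 9 points of its median; allow for as much on a next step of the class; less far the more downhill that next step is.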